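Question: what can be said about the barrier of the hydrogen shift `O=[C:4]1NC[CH2:7][NH:6]1>>O=[C:4]1NC[CH-:7][NH2+:6]1` before anything is computed for this molecule, and how does that statement compare with the calculation?

The answer starts from the drawings. The reactant `O=C1NCCN1` is a ring of five atoms: a carbon that bears a doubly bonded oxygen, a nitrogen on either side of it, and two methylene carbons that close the ring. The labelled form `O=[C:4]1NC[CH2:7][NH:6]1` marks the atoms that react. C7 is one of the methylene carbons, N6 is the ring nitrogen next to it, H7 is a hydrogen on C7, and C4 is the ring carbon with the oxygen, bonded to N6. In the product `O=[C:4]1NC[CH-:7][NH2+:6]1` the former H7 stands on N6. The bond C7-H7 breaks. The bond N6-H7 forms. As drawn, C7 is left with a negative formal charge and N6 carries a positive one, so the product holds two opposite charges on neighbouring atoms. The hydrogen moves between two atoms that are bonded to one another, and the reacting atoms form a ring of three atoms at the transition state.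

Which reactions can serve as a yardstick? What makes these reactions one class: N6-H7 forms, C7-H7 breaks, and C4-N6 changes its bond order; one reactant molecule; the data set of Grambow, Pattanaik and Green, computed anew at B3LYP-D3(BJ)/def2-SVP. Nothing else is shared by rule. The numbers of the class are counted over 52 of the reactions of this class from the data set of Grambow, Pattanaik and Green that we have computed anew, drawn by lot, each with a path of our own that joins its two ends.

Energies now enter, and their convention has to be fixed: the level is ωB97M-V/def2-TZVP//B3LYP-D3(BJ)/def2-SVP in the gas phase and the energies are given in electronic energy, unless something else is named; a barrier is counted from the minimum at the reactant end of the path. How high do barriers lie in this group? The anchor is a median barrier of the class of 75.6 kcal/mol in electronic energy above the minimum at the reactant end of the path. Toward the upper end of the spread stands a 90th-percentile barrier of the class of 88.1 kcal/mol. What do the ends of such paths differ by? The count over the same set yields a median reaction energy of the class of 49.7 kcal/mol in electronic energy.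

What follows for the present molecule? Here the class card's estimate of 75.5 kcal/mol for the barrier in electronic energy above the minimum at the reactant end of the path at ωB97M-V/def2-TZVP//B3LYP-D3(BJ)/def2-SVP in the gas phase, made without this reaction, came out 12.8 kcal/mol too low. How reliable is this way of estimating within its own set? The test gives a mean absolute error of 7.1 kcal/mol for the card's own estimate of the barrier in electronic energy (the median of the other members), each member left out in turn. In the same test, for 25% of the members the left-out estimate lies within two kcal/mol of the calculated barrier.

Now the reaction's own energies. For the shift of H7 the calculation finds a barrier of 88.3 kcal/mol in electronic energy above the minimum at the reactant end of the path at ωB97M-V/def2-TZVP//B3LYP-D3(BJ)/def2-SVP in the gas phase. The product with its two formal charges comes with a reaction energy of 69.3 kcal/mol in electronic energy between the minima at the two ends of the path at ωB97M-V/def2-TZVP//B3LYP-D3(BJ)/def2-SVP in the gas phase. As to where the saddle point lies on the path, this is a late transition state.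

The lengths remain. How long are the two bonds to the moving hydrogen at the saddle points of the set? The count shows a median N6-H7 length of 1.18 Å at the transition states of the class and a median C7-H7 length of 1.39 Å. For the new bond to nitrogen, the class card's estimate of 1.19 Å for N6-H7 at the transition state, made without this reaction, came out 0.08 Å too long. For the bond to carbon, the class card's estimate of 1.39 Å for C7-H7 at the transition state, made without this reaction, came out 0.10 Å too short. The optimised saddle point of this reaction has lengths of 1.11 Å for N6-H7 and 1.49 Å for C7-H7 at the transition state.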